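Start at the moving part: a carbonyl carbon bonded to a nitrogen that bears a hydrogen and an aromatic ring. You will find it in molecule A, `O=c1[nH]c(NCc2ccccc2)c([C:4]([NH:3][c:6]2ccc(F)cc2)=[O:5])c(=[O:2])n1O`, and again in molecule B, `Cc1c[cH:10][c:9]([NH:7][C:13](=[O:11])[c:12]2ccc(CN3CCN(C)CC3)cc2)cc1Nc1nc(-c2cccnc2)c[nH]1`. The step, each time, is a rotation about the carbon-nitrogen bond of an N-aryl amide. In both drawings the carbonyl carbon also holds a ring carbon. The calculation used OrbMol v2, a neural network potential. Now the differences. In molecule A, C4 sits on a ring with O2 on the atom next door to the one holding C4, and C6 belongs to a benzene ring with fluorine opposite. In molecule B, C13 holds C12 of a benzene ring with hydrogens on both adjacent atoms, and C9 belongs to a benzene ring carrying a methyl group and an amino link to an imidazole ring.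

Which way does the ring swing in molecule A? In the form it leaves C6 of molecule A stands on the side of O5, and in the form it reaches H3 does. What happens at the axis? C4-N3 of molecule A reads 1.43 Å at the transition state, against 1.35 Å in the form it leaves and 1.36 Å in the form it reaches. And the hydrogen on the nitrogen? At the transition state the contact H3···O2 of molecule A comes to 2.5 Å; it is 1.8 Å in the form it leaves and 3.8 Å in the form it reaches. A turn about N3-C6 of molecule A comes with the motion. What does all this cost? The measure is electronic energy in the gas phase, the zero the starting form. You arrive at a saddle point 19.8 kcal/mol above the start for molecule A. Each barrier comes from one starting conformer only. The second minimum of molecule A sits 10.0 kcal/mol above the first.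

Turn now to the other drawing: what does its ring do? In the form it leaves C9 of molecule B stands on the side of O11, and in the form it reaches H7 does. At the transition state C9 and H7 of molecule B straddle the carbonyl plane and lean toward O11. The torsion angle O11-C13-N7-H7 of molecule B reads 70° at the transition state, against about 170° in the form it leaves and about 5° in the form it reaches. The torsion angle O11-C13-N7-C9 of molecule B is about 0° in the form it leaves, -59° at the transition state and about -155° in the form it reaches. What happens at its axis? C13-N7 of molecule B reads 1.45 Å at the transition state, against 1.37 Å in the form it leaves and 1.38 Å in the form it reaches. C13-C12 of molecule B moves from 1.50 Å through 1.48 Å at the transition state to 1.50 Å. C13-O11 of molecule B moves from 1.21 Å through 1.20 Å at the transition state to 1.22 Å. And the nitrogen itself? The total of the bond angles around N7 of molecule B goes from 360° in the form it leaves to about 340° at the transition state and to 358° in the form it reaches. The departure from flat about C9-N7 of molecule B goes from about 5° in the form it leaves to about 35° at the transition state and to about 35° in the form it reaches. A turn about C9-N7 of molecule B comes with the motion. A turn about C13-C12 of molecule B comes with the motion. What does this climb cost you? You pay a barrier of 13.2 kcal/mol for molecule B. The end of molecule B lies 2.4 kcal/mol above the start. One saddle point was located for each molecule, and no further one was sought. You can also read off a barrier of 10.8 kcal/mol for the way back of molecule B. From molecule B to molecule A the barrier goes up by 6.6 kcal/mol. Look at the drawings again: the ring at C4 carries O2 and the ring at C12 carries hydrogens, and the rings on the nitrogens differ as well. These are different molecules, so a gap in barrier need not come from the axis alone. Every figure here comes from that one calculation. The potential was fitted to ωB97M-V/def2-TZVPD.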